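`[H]/N=[C:9](/[NH2:4])[CH:8](N)/[CH:5]=[CH:7]/C`

On C8 of the reactant sit an amino group, one hydrogen and the amidine carbon C9, and next to C8 stands the C5-C7 double bond, with a methyl group on C7: `[H]/N=[C:9](/[NH2:4])[CH:8](N)/[CH:5]=[CH:7]/C>>C[CH2:7]/[CH:5]=[CH:8]/N.N=[C:9]=[NH:4]`. Sorted by what happens to the bonds, this step stands with steps that start from one molecule, from two public data sets, recomputed alike, in which likewise a carbon-hydrogen bond forms, a carbon-carbon bond breaks, a hydrogen-nitrogen bond breaks, a carbon-carbon single bond becomes a double bond, a carbon-nitrogen single bond becomes a double bond and a carbon-carbon double bond becomes a single bond. In the steps of one class the same bonds change and the same ones share an atom; the members have at most 10 non-hydrogen atoms. The reactant is an open-chain amidine: C9 carries an imino group and the amino nitrogen N4, and H4 is one of the two hydrogens on N4. N4-H4 breaks and C7-H4 forms, which carries H4 from the nitrogen to the alkene carbon at the methyl end. In the same step C8-C9 breaks, which cuts the amidine carbon from the carbon chain. C9-N4 rises to a double bond, C8-C5 rises to a double bond, and C5-C7 drops to a single bond. At the saddle point the reacting atoms form a ring of six atoms: H4, N4, C9, C8, C5 and C7. One product is an enamine, with the amino group on C8 of the new C8-C5 double bond and with two hydrogens on C7, H4 among them. The other is the carbodiimide, in which C9 bears two double bonds, each to a nitrogen. Counted from the minimum at the reactant end of the path: electronic energies, gas phase, geometries from B3LYP-D3(BJ)/def2-SVP throughout. This step's barrier is 59.3 kcal/mol at M06-2X/def2-TZVP and 61.9 kcal/mol at ωB97M-V/def2-TZVP: it moves by +2.6 kcal/mol. Of its class 62 steps are computed alike: for them that move has a median of +1.4 kcal/mol, and eight of ten lie between -0.2 kcal/mol and +2.1 kcal/mol: this step lies over the upper end of that span. Here the allowance outweighs the class's median move, +1.4 kcal/mol; for a next step computed alike expect the barrier at ωB97M-V/def2-TZVP within 1.6 kcal/mol of its barrier at M06-2X/def2-TZVP plus the class's median: it held in eight of ten or more of these steps. If nothing is added, this step's barrier at M06-2X/def2-TZVP is 2.6 kcal/mol off the one at ωB97M-V/def2-TZVP; with the median added the sum reads 60.7 kcal/mol and misses by 1.2 kcal/mol: within the allowance; the allowance is the greater distance from the median to an end of the span, so a step past the end nearer the median may still lie within it. This step is one of the 62 steps counted.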